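What can be said before any energy is known? The reactant `O=[C:8]1[CH2:3][CH:1]=[C:7](C(F)F)[CH2:6][O:5]1` is a ring of six atoms as drawn. The ring oxygen O5 is bonded to the carbonyl carbon C8 and to the methylene carbon C6. C8 also carries the methylene carbon C3, and C3 is joined to C1, which bears one hydrogen and is double-bonded to C7. C7 carries the difluoromethyl group and closes the ring through C6.

The products are `O=[C:8]=[O:5]` and `[CH2:3]=[CH:1][C:7](=[CH2:6])C(F)F`. Two bonds break, C3-C8 and C6-O5. C3-C1 and C7-C6 each rise to a double bond, O5-C8 rises to a double bond, and C1-C7 drops to a single bond.

A careful reader has two questions here. How high is the saddle point of this step? And how much of that answer belongs to the level chosen? The saddle point and the minima on both sides were optimised at B3LYP-D3(BJ)/def2-SVP, and each further level below is a single-point energy on those structures.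

The level is B3LYP-D3(BJ)/def2-SVP in the gas phase and the energies are given in electronic energy, unless something else is named; a barrier is counted from the reactant at its lowest located minimum. For the saddle point, the calculation gives a barrier in electronic energy above the reactant at its lowest located minimum at B3LYP-D3(BJ)/def2-SVP in the gas phase that comes to 41.9 kcal/mol. Between the two sides of the step stands a reaction energy of 3.0 kcal/mol in electronic energy between the separate, relaxed molecules of the two sides at B3LYP-D3(BJ)/def2-SVP in the gas phase.

What has to be checked next is the same functional name on other terms, beginning with B3LYP/6-31G(d). There the step has a barrier in electronic energy above the reactant at its lowest located minimum at B3LYP/6-31G(d)//B3LYP-D3(BJ)/def2-SVP in the gas phase that comes to 41.2 kcal/mol. Its two sides are separated by a reaction energy of 0.1 kcal/mol in electronic energy between the separate, relaxed molecules of the two sides at B3LYP/6-31G(d)//B3LYP-D3(BJ)/def2-SVP in the gas phase. Set beside the starting level, in electronic energy in the gas phase, the change from B3LYP-D3(BJ)/def2-SVP to B3LYP/6-31G(d)//B3LYP-D3(BJ)/def2-SVP moves the barrier, counted from the reactant at its lowest located minimum, by 0.7 kcal/mol, which counts as about the same.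

And B3LYP/def2-SVP? This step carries a barrier in electronic energy above the reactant at its lowest located minimum at B3LYP/def2-SVP//B3LYP-D3(BJ)/def2-SVP in the gas phase that comes to 42.7 kcal/mol. The two sides come out with a reaction energy of -0.8 kcal/mol in electronic energy between the separate, relaxed molecules of the two sides at B3LYP/def2-SVP//B3LYP-D3(BJ)/def2-SVP in the gas phase. As for the shift, in electronic energy in the gas phase, the change from B3LYP-D3(BJ)/def2-SVP to B3LYP/def2-SVP//B3LYP-D3(BJ)/def2-SVP moves the barrier, counted from the reactant at its lowest located minimum, by 0.8 kcal/mol, which counts as about the same.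

A sceptic then turns to another functional on the same structures. What of PBE0-D3(BJ)/def2-SVP? The saddle point stands at a barrier in electronic energy above the reactant at its lowest located minimum at PBE0-D3(BJ)/def2-SVP//B3LYP-D3(BJ)/def2-SVP in the gas phase that comes to 47.1 kcal/mol. For the whole step there is a reaction energy of 10.2 kcal/mol in electronic energy between the separate, relaxed molecules of the two sides at PBE0-D3(BJ)/def2-SVP//B3LYP-D3(BJ)/def2-SVP in the gas phase. In electronic energy in the gas phase, the change from B3LYP-D3(BJ)/def2-SVP to PBE0-D3(BJ)/def2-SVP//B3LYP-D3(BJ)/def2-SVP raises the barrier, counted from the reactant at its lowest located minimum, by 5.3 kcal/mol.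

How does the answer look with the same functional in the basis set of PBE0-D3(BJ)/def2-TZVP? The step now has a barrier in electronic energy above the reactant at its lowest located minimum at PBE0-D3(BJ)/def2-TZVP//B3LYP-D3(BJ)/def2-SVP in the gas phase that comes to 44.7 kcal/mol. The two sides show a reaction energy of 5.8 kcal/mol in electronic energy between the separate, relaxed molecules of the two sides at PBE0-D3(BJ)/def2-TZVP//B3LYP-D3(BJ)/def2-SVP in the gas phase. In electronic energy in the gas phase, the change from B3LYP-D3(BJ)/def2-SVP to PBE0-D3(BJ)/def2-TZVP//B3LYP-D3(BJ)/def2-SVP raises the barrier, counted from the reactant at its lowest located minimum, by 2.8 kcal/mol.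

One level remains to be examined. What of ωB97M-V/def2-TZVP? Its saddle point lies at a barrier in electronic energy above the reactant at its lowest located minimum at ωB97M-V/def2-TZVP//B3LYP-D3(BJ)/def2-SVP in the gas phase that comes to 47.0 kcal/mol. Its two sides are separated by a reaction energy of 2.5 kcal/mol in electronic energy between the separate, relaxed molecules of the two sides at ωB97M-V/def2-TZVP//B3LYP-D3(BJ)/def2-SVP in the gas phase. In electronic energy in the gas phase, the change from B3LYP-D3(BJ)/def2-SVP to ωB97M-V/def2-TZVP//B3LYP-D3(BJ)/def2-SVP raises the barrier, counted from the reactant at its lowest located minimum, by 5.1 kcal/mol.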